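Which bonds have to be made and which broken in `[O-][N+:5]([O-])=[C:3](c1cccnc1)c1cccnc1.[CH2:6]=[O:2]>>O=[N+:5]([O-])[C:3](c1cccnc1)(c1cccnc1)[CH2:6][O-:2]`? Only one new bond is drawn: C3-C6 forms, joining the carbon that bears two pyridine rings and N5 to the carbon of the partner that holds O2. Nothing is drawn as breaking outright. C3-N5 drops to a single bond, C6-O2 drops to a single bond, one N5-O bond rises to a double bond, and the formal negative charge ends on O2. As drawn, from left to right, this step is an addition of a nitronate to an aldehyde, the carbon-carbon step of the Henry reaction.

How high is the barrier to this step? A sceptic asks at once what that question means. Which kind of energy is being quoted, and from which zero is it counted? A single figure with neither stated tells us nothing, so the terms come ahead of the figure. The level is ωB97M-V/def2-TZVP//B3LYP-D3(BJ)/ma-def2-SVP (with p functions on hydrogen) in a conductor-like polarizable continuum model of dimethyl sulfoxide and the energies are given in electronic energy, unless something else is named; a barrier is counted from the separated molecules; the geometries were optimised in that medium too.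

On those terms the saddle point stands at a barrier of 2.1 kcal/mol at ωB97M-V/def2-TZVP//B3LYP-D3(BJ)/ma-def2-SVP (with p functions on hydrogen) in a conductor-like polarizable continuum model of dimethyl sulfoxide, in electronic energy, above the separated molecules. Is bare electronic energy enough, though? Zero-point energy is the vibrational energy that a molecule keeps even in its lowest vibrational state. With that term included, the calculation has a barrier of 4.5 kcal/mol at ωB97M-V/def2-TZVP//B3LYP-D3(BJ)/ma-def2-SVP (with p functions on hydrogen) in a conductor-like polarizable continuum model of dimethyl sulfoxide, in electronic energy with zero-point energy, above the separated molecules. What, then, of the thermal terms? Enthalpy comes next, with a barrier of 3.5 kcal/mol at ωB97M-V/def2-TZVP//B3LYP-D3(BJ)/ma-def2-SVP (with p functions on hydrogen) in a conductor-like polarizable continuum model of dimethyl sulfoxide, in enthalpy, above the separated molecules. Free energy is the next kind to ask about, and here the step shows a barrier of 16.5 kcal/mol at ωB97M-V/def2-TZVP//B3LYP-D3(BJ)/ma-def2-SVP (with p functions on hydrogen) in a conductor-like polarizable continuum model of dimethyl sulfoxide, in free energy (harmonic, 1 atm), above the separated molecules. Another treatment of the low modes gives a barrier of 16.4 kcal/mol at ωB97M-V/def2-TZVP//B3LYP-D3(BJ)/ma-def2-SVP (with p functions on hydrogen) in a conductor-like polarizable continuum model of dimethyl sulfoxide, in free energy (low modes after Grimme, 1 atm), above the separated molecules. The standard state is still open too. Changing it brings a barrier of 14.6 kcal/mol at ωB97M-V/def2-TZVP//B3LYP-D3(BJ)/ma-def2-SVP (with p functions on hydrogen) in a conductor-like polarizable continuum model of dimethyl sulfoxide, in free energy (harmonic, 1 M), above the separated molecules. Both changes at once bring a barrier of 14.5 kcal/mol at ωB97M-V/def2-TZVP//B3LYP-D3(BJ)/ma-def2-SVP (with p functions on hydrogen) in a conductor-like polarizable continuum model of dimethyl sulfoxide, in free energy (low modes after Grimme, 1 M), above the separated molecules.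

Every one of these figures starts from molecules infinitely apart. Yet the two partners also form a complex at the reactant end of the path, and that minimum is a starting point of its own. From there the climb is a barrier of 7.2 kcal/mol at ωB97M-V/def2-TZVP//B3LYP-D3(BJ)/ma-def2-SVP (with p functions on hydrogen) in a conductor-like polarizable continuum model of dimethyl sulfoxide, in electronic energy, above the complex of the two partners. In free energy the same saddle point lies at a barrier of 10.8 kcal/mol at ωB97M-V/def2-TZVP//B3LYP-D3(BJ)/ma-def2-SVP (with p functions on hydrogen) in a conductor-like polarizable continuum model of dimethyl sulfoxide, in free energy (harmonic, 1 atm), above the complex of the two partners. How far apart, then, do the two zeros lie? Counted from the complex of the two partners the barrier in electronic energy at B3LYP-D3(BJ)/ma-def2-SVP (with p functions on hydrogen) in a conductor-like polarizable continuum model of dimethyl sulfoxide is 5.1 kcal/mol higher than counted from the separated molecules. One caution: in a basis of this size each partner borrows the other's basis functions once the two are close, which lowers the complex and the transition state by a few kcal/mol against the separated molecules (basis-set superposition).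

One thing remains to be known: where does the step lead? The path ends with a reaction energy of 7.5 kcal/mol at B3LYP-D3(BJ)/ma-def2-SVP (with p functions on hydrogen) in a conductor-like polarizable continuum model of dimethyl sulfoxide, in electronic energy, between the minima at the two ends of the path. The step has a reaction energy of 4.0 kcal/mol at ωB97M-V/def2-TZVP//B3LYP-D3(BJ)/ma-def2-SVP (with p functions on hydrogen) in a conductor-like polarizable continuum model of dimethyl sulfoxide, in electronic energy, between the minima at the two ends of the path.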